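`CCO[c:8]1nc[cH:5][n:7][n:1]1.CC(C)(F)[C:4]#[CH:2]`

Four bonds have to be made or broken, C8-C4, C5-C2, C8-N1 and N7-C5, in `CCO[c:8]1nc[cH:5][n:7][n:1]1.CC(C)(F)[C:4]#[CH:2]>>CCO[c:8]1nc[cH:5][cH:2][c:4]1C(C)(C)F.[N:7]#[N:1]`. The step drawn here, read from left to right, is a Diels-Alder reaction of a triazine or pyridazine with an alkyne in which dinitrogen leaves in the same kinetic step. From the saddle point the path followed at this level leads down to the aromatic ring and dinitrogen and passes the bicyclic adduct's geometry without stopping at a minimum.

What is the first reactant? It is `CCO[c:8]1nc[cH:5][n:7][n:1]1`, a triazine: one six-membered ring of three carbons and three nitrogens. In the labelled drawing, N1 and N7 are ring neighbours. N1 is bonded to C8, and N7 is bonded to C5. The third ring nitrogen carries no label and is bonded to C8 and to an unlabelled ring carbon, which in turn is bonded to C5.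

What sits at the reacting atoms of this ring? C8 carries an ethoxy group through its oxygen, and C5 carries a hydrogen. N1 and N7 carry nothing beyond their ring bonds.

What is the second reactant? It is `[CH:2]#[C:4]C(C)(C)F`, an alkyne, with a triple bond between C4 and C2. C2 carries a hydrogen. C4 carries a carbon that bears one fluorine and two methyl groups.

What stands on the product side? One product is `CCOc1ncccc1C(C)(C)F`, a pyridine: a six-membered ring of five carbons and one nitrogen. The other is `[N:7]#[N:1]`, dinitrogen, in which N7 and N1 are joined by a triple bond.

Which bonds separate the two sides? C8-C4 is a new bond, and C5-C2 is a new bond. C8-N1 is lost, and N7-C5 is lost. In the pyridine, C4 and C2 are ring neighbours, and the ethoxy group and the fluorine-bearing group stand on the adjacent atoms C8 and C4.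

Both levels are run on one set of geometries, from B3LYP-D3(BJ)/def2-SVP; the energies are electronic, in the gas phase; reaction energies are differences between the separate, relaxed molecules of the two sides. At B3LYP-D3(BJ)/def2-SVP this step's reaction energy is -102.2 kcal/mol; at B3LYP-D3(BJ)/def2-TZVP it is -99.0 kcal/mol; that is a shift of +3.2 kcal/mol. Among the 156 steps counted for this class, the shift has a median of +1.0 kcal/mol, eight of ten from 0.0 kcal/mol to +1.7 kcal/mol; among those counted, this step lies over that span. Given a further step of the class, its reaction energy at B3LYP-D3(BJ)/def2-SVP plus 1.0 kcal/mol stands for the one at B3LYP-D3(BJ)/def2-TZVP, give or take 1.0 kcal/mol (how far the span above reaches from its median); it is the shift's spread that the margin measures: how near either level comes to the true value is another matter. For this step the rule yields -102.2 kcal/mol plus 1.0 kcal/mol, that is -101.2 kcal/mol; at B3LYP-D3(BJ)/def2-TZVP the calculation gives -99.0 kcal/mol, a gap of 2.2 kcal/mol, outside the margin.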